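Where between reactant and product does the transition state of this step lie? Write the reaction on the board and read it with me: `N#Cc1cccc([N:4]=[N+:2]=[N-:7])c1.CO/[CH:1]=[CH:6]/C#N>>CO[C@@H:1]1[N:7]=[N:2][N:4](c2cccc(C#N)c2)[C@H:6]1C#N`. As drawn, from left to right, this step is a 1,3-dipolar cycloaddition of an azide to an alkene. Partner A is `N#Cc1cccc([N:4]=[N+:2]=[N-:7])c1`, which bears N2, N4 and N7, and partner B is `CO/[CH:1]=[CH:6]/C#N`, which bears C1 and C6.

Start with what you can see. Partner A holds a chain of three nitrogens: N4 carries the benzene ring, which bears a cyano group, N2 carries a formal positive charge and N7 a formal negative charge. Partner B holds a carbon-carbon double bond: C1 bears the methoxy group, C6 bears a cyano group, and each keeps one hydrogen. Now look across the arrow. Two bonds form, N4-C6 and N7-C1. The product ring holds five atoms: C1, N7, N2, N4 and C6. C6-C1 drops to a single bond. N4-N2 drops to a single bond as well. Both formal charges are gone.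

Three things stay open for you. How long are the new bonds at the saddle point? Which partner gives electrons to the other? What does it cost to bend each partner into shape?

By bond order is meant the Wiberg bond order in the IAO basis, by charge the IAO charge, at B3LYP-D3(BJ)/def2-SVP. Take the saddle point now. Along the path the bonds change in one stage. In the optimised structure you find lengths of 2.10 Å for N4-C6 and 2.03 Å for N7-C1 at the transition state. Set those beside the finished ring, with N4-C6 at 1.46 Å at the product end of the path and N7-C1 at 1.48 Å. How far have the new bonds come? The calculation has a bond order of 0.34 for N4-C6 at the transition state and a bond order of 0.42 for N7-C1. On average the two forming bonds stand at 40% of their change in bond order. And the two drawn double bonds that end up single? Look at a bond order of 1.39 for N4-N2 and a bond order of 1.34 for C6-C1. Now back to where we began. This is an early transition state.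

Which way does charge go? In the calculation, partner B has given up 0.08 e of charge at the transition state, and partner A has taken up 0.08 e of charge at the transition state. Turn to the frontier orbitals of the two partners. The gap from the HOMO of partner A to the LUMO of partner B at B3LYP-D3(BJ)/def2-SVP, 5.9 eV, is larger than the gap from the HOMO of partner B to the LUMO of partner A at B3LYP-D3(BJ)/def2-SVP, 4.9 eV.

How high is the climb to this point? Energies are given in free energy (harmonic, 1 M) at ωB97M-V/def2-TZVP//B3LYP-D3(BJ)/def2-SVP in the gas phase and a barrier is counted from the complex of the two partners, unless something else is named. The calculation gives a barrier of 33.5 kcal/mol in free energy (harmonic, 1 M) above the complex of the two partners at ωB97M-V/def2-TZVP//B3LYP-D3(BJ)/def2-SVP in the gas phase. What about the cost of bending? The electronic distortion energy of partner B at B3LYP-D3(BJ)/def2-SVP in the gas phase, 13.0 kcal/mol, is smaller than that of partner A, 26.7 kcal/mol. The 26.7 kcal/mol of electronic energy to distort partner A, the 13.0 kcal/mol of electronic energy to distort partner B and the electronic interaction energy of -19.8 kcal/mol between them add up to the barrier of 19.9 kcal/mol in electronic energy above the separated molecules at B3LYP-D3(BJ)/def2-SVP in the gas phase. And where does the step end? The calculation closes with a -9.8 kcal/mol reaction energy in free energy (harmonic, 1 M) between the minima at the two ends of the path at ωB97M-V/def2-TZVP//B3LYP-D3(BJ)/def2-SVP in the gas phase.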